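`CCC(=O)[N-:1][N+:6](C)=[CH2:4].C[C:2]#[C:3]CO`

Start with what the drawing settles. N1 carries a formal negative charge and a propanoyl group. Beside it stands N6, with a formal positive charge and a methyl group, and its double bond runs to the methylene end C4. On the alkyne, C2 bears a methyl group and C3 a hydroxymethyl group. The reaction as drawn is `CCC(=O)[N-:1][N+:6](C)=[CH2:4].C[C:2]#[C:3]CO>>CCC(=O)[N:1]1[N:6](C)[CH2:4][C:2](C)=[C:3]1CO`. As drawn, from left to right, this step is a 1,3-dipolar cycloaddition of an azomethine imine to an alkyne. The new bonds are C4-C2 and N1-C3. C4-N6 is drawn double on the left and single on the right, and C2-C3 is drawn triple on the left and double on the right. The product holds a five-membered ring.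

What has to be known now is the height of the climb. The forecaster reasoned that the acyl group on N1 would delocalize the negative charge into the carbonyl and reduce the nucleophilicity of the dipole. It reasoned that the alkyne lacked an activating group. Bending the alkyne and twisting the dipole out of conjugation with the amide should cost energy. A barrier somewhat above that of a terminal activated alkyne was expected. The forecaster argued that turning a carbon-carbon triple bond and a carbon-nitrogen double bond into two new sigma bonds and a ring double bond would be exothermic. Loss of the delocalization in the amide anion should temper this slightly.

Every number has its terms, and here the level is ωB97M-V/def2-TZVP//B3LYP-D3(BJ)/def2-SVP in the gas phase and the energies are given in electronic energy, unless something else is named; a barrier is counted from the separated molecules. How high, then, is the saddle point? The calculation gives a barrier of 11.7 kcal/mol in electronic energy above the separated molecules at ωB97M-V/def2-TZVP//B3LYP-D3(BJ)/def2-SVP in the gas phase. The blind forecast of 22.0 kcal/mol for the barrier in electronic energy above the separated molecules at ωB97M-V/def2-TZVP//B3LYP-D3(BJ)/def2-SVP in the gas phase lies 10.3 kcal/mol over the calculated value.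

Is that the barrier, though, or only one kind of it? Next stands a barrier of 13.5 kcal/mol in electronic energy with zero-point energy above the separated molecules at ωB97M-V/def2-TZVP//B3LYP-D3(BJ)/def2-SVP in the gas phase. Enthalpy brings a barrier of 12.5 kcal/mol in enthalpy above the separated molecules at ωB97M-V/def2-TZVP//B3LYP-D3(BJ)/def2-SVP in the gas phase. The harmonic free energy comes to a barrier of 28.5 kcal/mol in free energy (harmonic, 1 atm) above the separated molecules at ωB97M-V/def2-TZVP//B3LYP-D3(BJ)/def2-SVP in the gas phase. What of the soft vibrations? The treatment of low modes after Grimme gives each vibration an entropy between that of a harmonic oscillator and that of a free rotor, the softer the vibration the closer to the rotor, while zero-point energy and enthalpy stay harmonic. With it the calculation arrives at a barrier of 28.1 kcal/mol in free energy (low modes after Grimme, 1 atm) above the separated molecules at ωB97M-V/def2-TZVP//B3LYP-D3(BJ)/def2-SVP in the gas phase. And the standard state? The harmonic treatment yields a barrier of 26.6 kcal/mol in free energy (harmonic, 1 M) above the separated molecules at ωB97M-V/def2-TZVP//B3LYP-D3(BJ)/def2-SVP in the gas phase. The low-mode treatment yields a barrier of 26.2 kcal/mol in free energy (low modes after Grimme, 1 M) above the separated molecules at ωB97M-V/def2-TZVP//B3LYP-D3(BJ)/def2-SVP in the gas phase.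

All of these count from the separated molecules. What if the count starts at the complex of the two partners? That zero leaves a barrier of 9.2 kcal/mol in electronic energy above the complex of the two partners at ωB97M-V/def2-TZVP//B3LYP-D3(BJ)/def2-SVP in the gas phase. The same zero leaves a barrier of 11.6 kcal/mol in free energy (harmonic, 1 M) above the complex of the two partners at ωB97M-V/def2-TZVP//B3LYP-D3(BJ)/def2-SVP in the gas phase. How far apart do the two zeros lie? Counted from the complex of the two partners the barrier in electronic energy at B3LYP-D3(BJ)/def2-SVP in the gas phase is 1.9 kcal/mol higher than counted from the separated molecules. The depth of the complex is no sharp number here: in a double-zeta basis close partners borrow each other's basis functions, and that lowers both the complex and the transition state by a few kcal/mol against the separated molecules.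

Where does the step lead? The step closes with a reaction energy in electronic energy between the minima at the two ends of the path at ωB97M-V/def2-TZVP//B3LYP-D3(BJ)/def2-SVP in the gas phase that comes to -68.8 kcal/mol. Beside it stands a reaction energy in electronic energy between the minima at the two ends of the path at B3LYP-D3(BJ)/def2-SVP in the gas phase that comes to -66.7 kcal/mol. Next comes a reaction energy in electronic energy between the separate, relaxed molecules of the two sides at ωB97M-V/def2-TZVP//B3LYP-D3(BJ)/def2-SVP in the gas phase that comes to -67.4 kcal/mol. The blind forecast of -52.0 kcal/mol for the reaction energy in electronic energy between the separate, relaxed molecules of the two sides at ωB97M-V/def2-TZVP//B3LYP-D3(BJ)/def2-SVP in the gas phase lies 15.4 kcal/mol over the calculated value.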